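`F[C:1][F:2].CC[C:5]#[C:6]C(F)F`

The question asks how high the barrier of this step is, and which numbers can stand for "the barrier" of one saddle point.

Two bonds have to be made, C1-C5 and C1-C6, in `F[C:1][F:2].CC[C:5]#[C:6]C(F)F>>CC[C:5]1=[C:6](C(F)F)[C@:1]1(F)[F:2]`, and no bond is drawn as breaking. As drawn, from left to right, this step is an addition of a singlet carbene to an alkyne (a cyclopropene forms). The carbene carbon C1 carries two fluorine atoms and ends up bonded to both alkyne carbons. C5 bears an ethyl group and C6 a difluoromethyl group, and the link between C5 and C6, drawn triple on the left, is drawn double on the right. The product holds a three-membered ring.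

Three things are open. How high does the saddle point stand above the complex of the partners? How does that height move from one kind of energy to the next? And how does it move when the same geometries are evaluated at other levels?

What follows is electronic energy at ωB97M-V/def2-TZVP on geometries from B3LYP-D3(BJ)/def2-SVP in the gas phase wherever nothing else is named, with each barrier counted from the complex of the two partners. On this footing the step has a 12.4 kcal/mol barrier in electronic energy above the complex of the two partners at ωB97M-V/def2-TZVP//B3LYP-D3(BJ)/def2-SVP in the gas phase.

Now start from that bare electronic energy and take the further terms one at a time. Zero-point energy is the vibrational energy that a molecule keeps even in its lowest state. With this term the calculation arrives at a 12.6 kcal/mol barrier in electronic energy with zero-point energy above the complex of the two partners at ωB97M-V/def2-TZVP//B3LYP-D3(BJ)/def2-SVP in the gas phase. For comparison, going from electronic energy to electronic energy with zero-point energy at B3LYP-D3(BJ)/def2-SVP in the gas phase moves the barrier, counted from the complex of the two partners, by 0.2 kcal/mol, which counts as about the same.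

Enthalpy is the next kind, and here the step has an 11.5 kcal/mol barrier in enthalpy above the complex of the two partners at ωB97M-V/def2-TZVP//B3LYP-D3(BJ)/def2-SVP in the gas phase. On the same comparison, going from electronic energy to enthalpy at B3LYP-D3(BJ)/def2-SVP in the gas phase moves the barrier, counted from the complex of the two partners, by 0.9 kcal/mol, which counts as about the same.

Free energy comes after it, with a 16.4 kcal/mol barrier in free energy (harmonic, 1 atm) above the complex of the two partners at ωB97M-V/def2-TZVP//B3LYP-D3(BJ)/def2-SVP in the gas phase. Beside this stands the corresponding shift: going from electronic energy to free energy (harmonic, 1 atm) at B3LYP-D3(BJ)/def2-SVP in the gas phase raises the barrier, counted from the complex of the two partners, by 4.0 kcal/mol.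

The treatment of the low modes is the next choice, and it leads to a 14.7 kcal/mol barrier in free energy (low modes after Grimme, 1 atm) above the complex of the two partners at ωB97M-V/def2-TZVP//B3LYP-D3(BJ)/def2-SVP in the gas phase. Its shift is stated in the same way: going from electronic energy to free energy (low modes after Grimme, 1 atm) at B3LYP-D3(BJ)/def2-SVP in the gas phase raises the barrier, counted from the complex of the two partners, by 2.3 kcal/mol.

The standard state remains. The harmonic treatment then gives a 16.4 kcal/mol barrier in free energy (harmonic, 1 M) above the complex of the two partners at ωB97M-V/def2-TZVP//B3LYP-D3(BJ)/def2-SVP in the gas phase. The treatment of the low modes gives a 14.7 kcal/mol barrier in free energy (low modes after Grimme, 1 M) above the complex of the two partners at ωB97M-V/def2-TZVP//B3LYP-D3(BJ)/def2-SVP in the gas phase.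

For the last question the kind of energy goes back to the electronic one, and only the level changes. With the saddle point and the minima on both sides kept as optimised at B3LYP-D3(BJ)/def2-SVP, the barrier in electronic energy above the complex of the two partners in the gas phase comes to 6.9 kcal/mol at B3LYP-D3(BJ)/def2-SVP, 6.3 kcal/mol at B3LYP-D3(BJ)/6-31G(d), 10.9 kcal/mol at M06-2X/def2-TZVP and 12.4 kcal/mol at ωB97M-V/def2-TZVP. Set against the geometry's own level, going from B3LYP-D3(BJ)/def2-SVP to B3LYP-D3(BJ)/6-31G(d)//B3LYP-D3(BJ)/def2-SVP, in electronic energy in the gas phase, moves the barrier, counted from the complex of the two partners, by 0.6 kcal/mol, which counts as about the same. The other comparison runs likewise: going from B3LYP-D3(BJ)/def2-SVP to M06-2X/def2-TZVP//B3LYP-D3(BJ)/def2-SVP, in electronic energy in the gas phase, raises the barrier, counted from the complex of the two partners, by 4.0 kcal/mol.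

What remains is where the step leads, the ring of the product.

The step has a reaction energy of -53.5 kcal/mol in electronic energy between the minima at the two ends of the path at B3LYP-D3(BJ)/def2-SVP in the gas phase.

The step shows a reaction energy of -48.6 kcal/mol in electronic energy between the minima at the two ends of the path at ωB97M-V/def2-TZVP//B3LYP-D3(BJ)/def2-SVP in the gas phase.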